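At the reactant end of the path stands a four-membered ring of one oxygen and three carbons, and the reaction as drawn turns it into an open chain: `Fc1cccc([C@@H:5]2[CH:4]=[C:6](C(F)(F)F)[O:3]2)c1>>Fc1cccc(/[CH:5]=[CH:4]/[C:6](C(F)(F)F)=[O:3])c1`

The step drawn here, read from left to right, is a four-electron ring opening of a 2H-oxete.

Go round the ring in the drawing. O3 is joined by single bonds to C5 and to C6. C5 is the saturated ring carbon: it carries one hydrogen and a meta-fluorophenyl ring, and it is the stereocentre of the reactant. C4 carries one hydrogen and is double-bonded to C6, and C6 carries the trifluoromethyl group. In the drawn product the ring is gone. O3 is a ketone oxygen on C6, C6 keeps the trifluoromethyl group, and C4 and C5 share a trans double bond, with the aryl ring on C5.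

Setting the two drawings side by side gives the changes. O3-C5 breaks. O3-C6 rises to a double bond. C4-C5 rises to a double bond. C6-C4 drops to a single bond. The bond to watch along the path is O3-C5.

Two conventions come in here. Throughout, barriers are counted from the minimum at the reactant end of the path; unless something else is named they are given in electronic energy, in the gas phase, at B3LYP-D3(BJ)/def2-SVP. Here, by bond order is meant the Wiberg bond order in the IAO basis, by charge the IAO charge.

Now O3-C5 at the opening of the stretch in which the bonds change: how long is it, what bond order does it have, and how high is the energy there? In the calculation, at 6% of the stretch of the path in which the bonds change the electronic energy at B3LYP-D3(BJ)/def2-SVP in the gas phase is 6.0 kcal/mol above the minimum at the reactant end of the path, with O3-C5 at 1.58 Å (bond order 0.83).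

Next, the midpoint of that stretch: what length and bond order does O3-C5 have there, and what energy goes with them? At 50% of that stretch the energy is 15.5 kcal/mol, with O3-C5 at 1.94 Å (bond order 0.55). The point at 50% of that stretch is not the path's end: its energy stands 48.5 kcal/mol above the minimum at the product end of the path. The step has a reaction energy of -33.0 kcal/mol in electronic energy between the minima at the two ends of the path at B3LYP-D3(BJ)/def2-SVP in the gas phase.

Where does the transition state lie? The transition state lies at 56% of the stretch of the path in which the bonds change.

How far has the bond change come by then? Judged by how far the bond change has come at the transition state, 50% (under 40% early, over 60% late), the transition state is central; the per cent of the stretch says where it lies on the way, which is another measure. The path has a single stage.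

How high is the barrier that the ring has to pass? The calculation finds a 15.8 kcal/mol barrier in electronic energy above the minimum at the reactant end of the path at B3LYP-D3(BJ)/def2-SVP in the gas phase. Beside it stands a 20.0 kcal/mol barrier in electronic energy above the minimum at the reactant end of the path at ωB97M-V/def2-TZVP//B3LYP-D3(BJ)/def2-SVP in the gas phase.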